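I take the drawing as it stands: `CN(C[CH:3]=[CH2:6])[CH:9]([OH:1])[CH3:7]>>CN(C[CH:3]([CH3:6])[CH3:7])[CH:9]=[O:1]`.

The forecaster thought of a double group transfer through a ring of six atoms: H1, O1, C9, C7, C3 and C6. I check that against the left side. C9 carries O1, C7, the nitrogen and one hydrogen. O1 carries H1. The nitrogen also carries a methyl group and a methylene group, and that methylene leads to C3. C3 is doubly bonded to the end carbon C6. Now the right side. C6-H1 forms and C3-C7 forms. O1-H1 breaks and C7-C9 breaks. C9-O1 rises to a double bond, and C3-C6 drops to a single bond. The ring is there, and I commit to it.

Now the cost, as the forecaster saw it. The forecaster reasoned that a methyl in flight would need partial bonds to C9 and C3 at once. It reasoned that such a carbon migration should cost far more than the matching hydrogen shift. The forecaster expected the hydrogen part to be comparatively cheap. It thought that the nitrogen lone pair should help loosen C7-C9. That help should only trim the cost. The forecaster concluded that the barrier should lie well above the range of ene-type hydrogen transfers.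

Next, the geometry. The forecaster pictured a methyl in flight with both partial bonds stretched. The forecaster guessed a length for the forming C3-C7 bond and a length for the forming C6-H1 bond.

Then the position of the saddle. The forecaster argued that a new carbonyl conjugated with the nitrogen lone pair should make the step clearly exothermic. That should pull the saddle toward the reactant side. It reasoned that the heavy-atom migration should keep the saddle from being truly early. The forecaster concluded that the transition state would be central.

Now I turn to the calculation. Before any energy I fix the convention: what follows is electronic energy at M06-2X/def2-TZVP on geometries from B3LYP-D3(BJ)/def2-SVP in the gas phase wherever nothing else is named, with each barrier counted from the minimum at the reactant end of the path.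

How high is the climb? The calculation gives a barrier of 88.6 kcal/mol in electronic energy above the minimum at the reactant end of the path at M06-2X/def2-TZVP//B3LYP-D3(BJ)/def2-SVP in the gas phase. The blind forecast of 66.0 kcal/mol for the barrier in electronic energy above the minimum at the reactant end of the path at M06-2X/def2-TZVP//B3LYP-D3(BJ)/def2-SVP in the gas phase came out 22.6 kcal/mol too low.

Then the balance of the whole step: it comes to a reaction energy of -30.7 kcal/mol in electronic energy between the minima at the two ends of the path at M06-2X/def2-TZVP//B3LYP-D3(BJ)/def2-SVP in the gas phase.

I go to the saddle itself. The optimised structure has a single imaginary frequency of 1068i cm-1. What moves in that mode? Of the stretching of the four forming and breaking bonds in the imaginary mode, O1-H1 makes up 59%. Of the stretching of the four forming and breaking bonds in the imaginary mode, C6-H1 makes up 33%.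

Now the bond that lands the hydrogen. The path ends with a C6-H1 distance of 1.10 Å at the product end of the path. The saddle has a C6-H1 distance of 1.22 Å at the transition state. The forecast of 1.45 Å for C6-H1 came out 0.23 Å too long.

The new carbon bond is my next stop. The path ends with a C3-C7 distance of 1.53 Å at the product end of the path. The saddle point carries a C3-C7 distance of 2.29 Å at the transition state. The forecast of 2.20 Å for C3-C7 came out 0.09 Å too short, which counts as a hit.

Two bonds break, O1-H1 and C7-C9. I start from an O1-H1 distance of 0.97 Å at the reactant end of the path and a C7-C9 distance of 1.53 Å. The saddle then has an O1-H1 distance of 1.45 Å at the transition state and a C7-C9 distance of 1.97 Å.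

Lengths are done, and I need a second measure. Here by bond order is meant the Wiberg bond order in the IAO basis, by charge the IAO charge, at B3LYP-D3(BJ)/def2-SVP.

I follow the migrating hydrogen. I start from H1 with a charge of 0.33 e at the reactant end of the path. The saddle point then has H1 with a charge of 0.24 e at the transition state. The migrating carbon comes next. I start from C7 with a charge of -0.40 e at the reactant end of the path. The saddle point then has C7 with a charge of -0.49 e at the transition state.

How far has each bond come? C6-H1 has made 63% of its change in bond order, and C3-C7 has made 35% of its change in bond order. For the two breaking bonds, O1-H1 has made 69% of its change in bond order, and C7-C9 has made 45% of its change in bond order. The four forming and breaking bonds have made 53% of their change in bond order on average. The blind forecast that the transition state would be central holds: the transition state is central.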